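What sits on the reacting atoms? In the reactant `C[C:1](N)([CH3:9])[CH2:2]C[C:6]#[C:5]N`, C1 is a saturated carbon that bears an amino group, a methyl group, the methyl carbon C9 with its hydrogen H9, and the methylene carbon C2. One further methylene group joins C2 to C6. C6 is triply bonded to C5, and C5 carries a second amino group.

Which bonds have to change? The products are `C[C:1](N)=[CH2:9]` and `N[CH:5]=[C:6]1C[CH2:2]1`. C9-H9 breaks and C1-C2 breaks. C5-H9 forms, and C2-C6 forms, so a three-membered ring closes from C2, its neighbouring methylene carbon and C6. C1-C9 rises to a double bond, and C5-C6 drops to a double bond. The reacting atoms H9, C9, C1, C2, C6 and C5 make up a ring of six.

What would one expect from the structures alone? The forecaster reasoned that the amino group on C1 would support partial positive character at C1 as the neighbouring carbon-carbon bond gives way. It expected this help to push the carbon-carbon cleavage further along than the arrival of the hydrogen at the alkyne carbon. The forecaster pictured the breaking carbon-carbon bond as clearly stretched, and it expected the hydrogen to be roughly shared between its two carbons at an intermediate distance. On the barrier, the forecaster argued that two strong single bonds have to be given up while a small ring closes. It thought that the two amino groups would help only a little, so it expected a barrier above that of ordinary reactions of this type.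

How long are the four bonds at the saddle point? The calculation gives 1.52 Å for C5-H9 and 1.98 Å for C2-C6 and 1.24 Å for C9-H9 and 2.56 Å for C1-C2 at the transition state. On the distance from the hydrogen to its new carbon: the forecast of 1.45 Å for C5-H9 is 0.07 Å shorter than the calculated value and counts as a hit. On the breaking carbon-carbon bond: the forecast of 2.20 Å for C1-C2 is 0.36 Å shorter than the calculated value.

How far has each bond changed there? A word on the measures is needed here: the charges are IAO charges and the bond orders are of Wiberg's kind, in the IAO basis, at B3LYP-D3(BJ)/def2-SVP on the data set's geometries. For the two breaking bonds the calculation finds that C1-C2 stands at 66% of its change in bond order at the transition state, and that C9-H9 stands at 35% of its change in bond order. For the two forming bonds, C5-H9 stands at 31% of its change in bond order, and C2-C6 stands at 45% of its change in bond order. On the hydrogen between its two carbons: C9-H9 and C5-H9 are about equally far along at the transition state. On the carbon-carbon cleavage and the hydrogen's new bond: the blind forecast that C1-C2 would be further along than C5-H9 at the transition state holds: at the transition state, C1-C2 is further along than C5-H9.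

Where does the saddle point stand between the two sides? According to the calculation, the four forming and breaking bonds have made 44% of their change in bond order on average at the transition state, and the transition state is central. The unevenness among the bonds is expressed by a synchronicity of 0.83 at the transition state.

Is there polar character at the carbon-carbon bond that breaks? The calculation shows C1 with a charge of 0.18 e at the transition state and C2 with a charge of -0.37 e.

How high is the barrier? For what comes next, energies are given in electronic energy at B3LYP-D3/TZVP in the gas phase, unless something else is named, and a barrier is counted from the reactant as the data set optimised it on its own. The RGD1 data set gives the energies, at B3LYP-D3/TZVP; ours, on the set's geometries, are the bond orders and charges, at B3LYP-D3(BJ)/def2-SVP; the set assigned the saddle point to this reaction with a trained classifier, and it reports no path followed from it at a DFT level. The calculation gives a barrier of 87.3 kcal/mol in electronic energy at B3LYP-D3/TZVP in the gas phase (above the reactant as the data set optimised it on its own). On this height: the blind forecast of 52.0 kcal/mol for the barrier in electronic energy at B3LYP-D3/TZVP in the gas phase (above the reactant as the data set optimised it on its own) lies 35.3 kcal/mol under the calculated value.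

How do the two sides compare? The calculation gives a reaction energy of 17.0 kcal/mol in electronic energy at B3LYP-D3/TZVP in the gas phase (between the molecules of the two sides, each as the data set optimised it on its own). For the way back it gives a 70.3 kcal/mol reverse barrier in electronic energy at B3LYP-D3/TZVP in the gas phase (above the separate products, each as the data set optimised it on its own).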